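`CC[S:4]([CH2:6][CH3:8])=[N:2]C(=O)c1cccc(F)c1`

Which molecules stand on the two sides of this sulfilimine step, and which bonds between named atoms are made and lost? S4 bears two ethyl groups, one of them made up of C6 and C8 with H8 on C8, and N2 bears a benzoyl group whose ring has a fluorine in the meta position: `CC[S:4]([CH2:6][CH3:8])=[N:2]C(=O)c1cccc(F)c1>>[CH2:8]=[CH2:6].CC[S:4][NH:2]C(=O)c1cccc(F)c1`. The step drawn here, read from left to right, is a syn elimination of a sulfilimine over five centres, the nitrogen taking the beta hydrogen, giving an alkene and a sulfenamide. The left side is one molecule, the sulfilimine, whose sulfur S4 is drawn with a double bond to N2. Its nitrogen carries no hydrogen on this side. C6 is the carbon bound to S4, and C8 is the methyl end of that ethyl group. The five centres are N2, S4, C6, C8 and H8. The right side is two molecules. One is ethene, which holds C6 and C8. The other is the sulfenamide, in which a single bond joins S4 and N2 and the former H8 sits on N2. One bond forms: H8-N2 is new on the product side. Two bonds break: H8-C8 and C6-S4 are gone. C8-C6, a single bond in the sulfilimine, rises to a double bond in ethene. In this class one molecule becomes two; both reaction energies are taken between the separate, relaxed molecules of the two sides, the reactant side's energy being taken off the product side's; a single level serves throughout, B3LYP-D3(BJ)/def2-SVP in the gas phase, for geometries and harmonic frequencies too. This step has an electronic reaction energy of 2.6 kcal/mol; with zero-point energy it stands at 0.0 kcal/mol: a correction of -2.6 kcal/mol. Every vibration keeps some energy even at absolute zero, its zero-point energy, and the correction is the change of that energy; where one molecule splits, some of its vibrations turn into translation and rotation of the two parts, which takes from the product side's zero-point energy. Over all 8,900 computed steps in which one molecule becomes two, whatever their class, none larger than 27 non-hydrogen atoms, the correction has a median of -3.7 kcal/mol, and four in five lie between -5.0 kcal/mol and -2.4 kcal/mol; where no class is known, the rule by the count of molecules serves: take 3.7 kcal/mol off the electronic reaction energy and keep a margin of 1.3 kcal/mol. -2.6 kcal/mol is the median correction of 95 counted steps of this one class; four in five of them lie from -3.0 kcal/mol to -2.3 kcal/mol; this step lies inside that range. The class's rule gives a further step's reaction energy with zero-point energy as its electronic reaction energy less 2.6 kcal/mol, and its margin is 0.4 kcal/mol, and at least four in five of the counted corrections lie that near the median; the margins told here describe the correction's spread, not the reaction energy's accuracy. The rule by the count of molecules, worked on this step, gives -1.1 kcal/mol where the calculation has 0.0 kcal/mol: 1.1 kcal/mol apart, inside that rule's margin of 1.3 kcal/mol. With the class's median, 2.6 kcal/mol less 2.6 kcal/mol, the estimate for this step, 0.0 kcal/mol, meets the computed value to the tenth; here the class's rule comes nearer.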